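`C[N+:2]([B-:4](F)(F)[CH2:7][CH:8]=[CH2:3])=[C:6](C)C`

Two bonds are at stake in this case: C3-C6 has to form and C7-B4 has to break, in `C[N+:2]([B-:4](F)(F)[CH2:7][CH:8]=[CH2:3])=[C:6](C)C>>C[N:2]([B:4](F)F)[C:6](C)(C)[CH2:3][CH:8]=[CH2:7]`. As drawn, from left to right, this step is a transfer of the allyl group from boron to the imine carbon within the adduct of an allylborane with an imine, over a ring of six, giving an aminoborane.

Consider the left-hand structure. B4 carries two fluorine atoms and the three-carbon chain C7, C8, C3, whose drawn double bond joins C8 and C3. N2 carries a methyl group, is bonded to B4, and is joined by a drawn double bond to C6, which bears two methyl groups. The formal charges stand on one pair of atoms: plus on N2, minus on B4. The right-hand structure has neither charge. There C6 bears N2, C3 and its two methyl groups, B4 stays on N2 with its two fluorine atoms, and the chain ends in a double bond at C7. In the same step C3-C8 drops to a single bond, C8-C7 rises to a double bond and N2-C6 drops to a single bond.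

The calculation locates the saddle point and the minima on both sides at B3LYP-D3(BJ)/def2-SVP in the gas phase. At that saddle point the reacting atoms form a ring of six atoms, in a chair. Each of the other levels is a single point on those structures. How high does the barrier stand at each level? What energy lies between reactant and product at each? And by how much does each single point differ from the level of the optimisation?

Energies are given in electronic energy at B3LYP-D3(BJ)/def2-SVP in the gas phase and a barrier is counted from the reactant at its lowest located minimum, unless something else is named. The optimisation's own energies give an 11.4 kcal/mol barrier at B3LYP-D3(BJ)/def2-SVP in the gas phase, in electronic energy, above the reactant at its lowest located minimum. The single points begin with a 13.3 kcal/mol barrier at B3LYP/6-31G(d)//B3LYP-D3(BJ)/def2-SVP in the gas phase, in electronic energy, above the reactant at its lowest located minimum. The next of them returns a 13.4 kcal/mol barrier at B3LYP-D3(BJ)/def2-TZVP//B3LYP-D3(BJ)/def2-SVP in the gas phase, in electronic energy, above the reactant at its lowest located minimum. The remaining single point, with another functional and another basis set, yields a 13.3 kcal/mol barrier at M06-2X/6-311+G(d,p)//B3LYP-D3(BJ)/def2-SVP in the gas phase, in electronic energy, above the reactant at its lowest located minimum.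

Now the two ends of the path. The optimisation's own energies give a -13.4 kcal/mol reaction energy at B3LYP-D3(BJ)/def2-SVP in the gas phase, in electronic energy, between the reactant and the product, each at its lowest located minimum. The single points, in the same sequence, open with a -13.6 kcal/mol reaction energy at B3LYP/6-31G(d)//B3LYP-D3(BJ)/def2-SVP in the gas phase, in electronic energy, between the reactant and the product, each at its lowest located minimum. Next comes a -12.8 kcal/mol reaction energy at B3LYP-D3(BJ)/def2-TZVP//B3LYP-D3(BJ)/def2-SVP in the gas phase, in electronic energy, between the reactant and the product, each at its lowest located minimum. The remaining one gives a -14.7 kcal/mol reaction energy at M06-2X/6-311+G(d,p)//B3LYP-D3(BJ)/def2-SVP in the gas phase, in electronic energy, between the reactant and the product, each at its lowest located minimum.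

That leaves the shifts in the barrier, taken level by level in the same sequence. For the opening single point, from B3LYP-D3(BJ)/def2-SVP to B3LYP/6-31G(d)//B3LYP-D3(BJ)/def2-SVP the barrier, counted from the reactant at its lowest located minimum, rises by 1.9 kcal/mol; both barriers are in electronic energy in the gas phase. For the next, from B3LYP-D3(BJ)/def2-SVP to B3LYP-D3(BJ)/def2-TZVP//B3LYP-D3(BJ)/def2-SVP the barrier, counted from the reactant at its lowest located minimum, rises by 2.0 kcal/mol; both barriers are in electronic energy in the gas phase. For the remaining one, from B3LYP-D3(BJ)/def2-SVP to M06-2X/6-311+G(d,p)//B3LYP-D3(BJ)/def2-SVP the barrier, counted from the reactant at its lowest located minimum, rises by 1.9 kcal/mol; both barriers are in electronic energy in the gas phase.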